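`C[Si:8](C)(C)[C:7](c1ccco1)=[O:5]`

Si8-O5 has to be made and Si8-C7 has to be broken, and here is the reaction that asks for it: `C[Si:8](C)(C)[C:7](c1ccco1)=[O:5]>>C[Si:8](C)(C)[O:5][C:7]c1ccco1`. The step drawn here, read from left to right, is a 1,2-shift of silicon from carbon to oxygen in an acylsilane. Now take the reactant atom by atom. What is Si8 in this molecule? It is a silicon atom with four single bonds: three go to methyl groups, and the fourth goes to C7. Those three methyl groups belong to a trimethylsilyl group, and you will find them on the right-hand side as well. What is C7? It is the carbonyl carbon, with three neighbours: Si8, O5 by a double bond, and a furan ring. That ring has five atoms, four carbons and one oxygen, and it is joined to C7 through the ring carbon next to the ring oxygen. O5 is the carbonyl oxygen, and C7 is its one neighbour. Si8 and O5 are each bonded to C7, so in the reactant the silicon and the oxygen are two bonds apart. Which changes do you have to write down? Si8-C7 breaks, Si8-O5 forms, and C7-O5 drops to a single bond. And the furan ring? None of its bonds is among those that change. What is new in the product? Si8 now bears O5 in place of C7, and C7 has two neighbours, O5 and the furan ring, with no hydrogen on it: as drawn, a carbene carbon. Neither structure carries a formal charge. Geometries from B3LYP-D3(BJ)/def2-SVP; on them electronic energies in the gas phase, barriers from the reactant at its lowest located minimum. Between B3LYP/def2-SVP and B3LYP-D3(BJ)/def2-SVP this step's barrier moves by +1.4 kcal/mol: from 35.1 kcal/mol to 36.5 kcal/mol. For that change the class's median is +1.4 kcal/mol over 77 steps computed alike; eight of ten lie between +0.6 kcal/mol and +2.1 kcal/mol; this step lies inside that span. For a next step of this class computed alike: add the class's median to the barrier at B3LYP/def2-SVP and allow for 0.8 kcal/mol: in eight of ten or more of these steps the sum lay that near the barrier at B3LYP-D3(BJ)/def2-SVP. For this step too the sum came within the allowance: 36.5 kcal/mol, 0.0 kcal/mol from its barrier at B3LYP-D3(BJ)/def2-SVP; taken as it is, the barrier at B3LYP/def2-SVP misses that at B3LYP-D3(BJ)/def2-SVP by 1.4 kcal/mol; this step is itself among the 77 steps counted.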